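In `CCS[C:6]([O:1][CH2:3][CH:2]=[CH2:4])=[S:7]>>CCS[C:6](=[O:1])[S:7][CH2:4][CH:2]=[CH2:3]`, C6 carries three heteroatoms as drawn: O1, S7 and the sulfur of an ethylsulfanyl group. The step drawn here, read from left to right, is a [3,3] rearrangement of an O-allylic thiono compound to the S-allylic thiolo compound, drawn as one step. The reactant, `[CH2:4]=[CH:2][CH2:3][O:1][C:6](=[S:7])SCC`, has O1 bound by single bonds to C6 and to the methylene carbon C3 of an allyl group; C2, which bears one hydrogen, links C3 to the methylene end C4. S7 is bound to C6 alone, by a double bond. The product, `[CH2:3]=[CH:2][CH2:4][S:7][C:6](=[O:1])SCC`, has the allyl group on S7, attached through C4, and O1 is bound to C6 alone. S7-C4 forms and O1-C3 breaks. C6-O1 rises to a double bond and S7-C6 drops to a single bond. Within the allyl chain, C3-C2 rises to a double bond and C2-C4 drops to a single bond. At the saddle point the reacting atoms form a ring of six atoms, boat in shape. The barriers told here are electronic energies, all at B3LYP-D3(BJ)/def2-SVP; each barrier stands above the reactant at its lowest located minimum; no structure was relaxed in a solvent model: each such model acts on the gas-phase geometries as they are. From the gas phase to a conductor-like polarizable continuum model of toluene this step's barrier goes from 25.9 kcal/mol to 24.9 kcal/mol: the change of medium shifts the barrier by -1.0 kcal/mol. Across the 367 steps counted in this class, a median shift of -0.9 kcal/mol is found, and a span of -1.3 kcal/mol to -0.3 kcal/mol for eight of ten; this step belongs to those counted and lies within that span. Should a further step of the class come up, the class's rule gives that step's barrier in the conductor-like model of toluene as the one in the gas phase less 0.9 kcal/mol, the margin being 0.6 kcal/mol, the span's greatest distance from the median; the margin speaks of the shift alone and leaves open whether the continuum model is right; more than half of the median shift is margin here (0.6 kcal/mol of 0.9 kcal/mol): the direction carries to a further step, the size much less so. Taking this step as the case, 25.9 kcal/mol less 0.9 kcal/mol is 25.0 kcal/mol, while the conductor-like model of toluene gives 24.9 kcal/mol; the gap, 0.1 kcal/mol, lies inside the margin; had nothing been taken off, 1.0 kcal/mol would lie between the two.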